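The question is how high the barrier of the step `CC(C)[N-:2]/[N+:8](C)=[N:5]/C.C[CH:7]=[CH2:3]>>CC(C)[N:2]1[N:8](C)[N:5](C)[CH2:3][C@H:7]1C` stands and what that height depends on. On the three-nitrogen chain, N2 carries an isopropyl group and a formal negative charge, N8 a methyl group and a formal positive charge, and N5 a methyl group and a double bond to N8. In propene, C7 carries a methyl group and C3 is the methylene end. As drawn, from left to right, this step is a 1,3-dipolar cycloaddition of an azimine to an alkene. N5-C3 and N2-C7 form, and a ring of five atoms closes.

From the structures the forecaster reasoned that the alkyl groups on all three nitrogens made the dipole electron-rich. Propene should offer no strong match for it, and the dipole's high-lying occupied orbital would meet an ordinary empty orbital of the alkene. The forecaster expected a barrier above that of an activated alkene, and it reasoned that a weakly bound high-energy dipole would keep the climb in check. For the overall energy, the forecaster reasoned that two pi bonds would be traded for two strong carbon-nitrogen sigma bonds. It expected further gain from quenching the charge-separated dipole. Two adjacent weak nitrogen-nitrogen single bonds in the product should pay part of that back. The forecaster concluded that the reaction should still run clearly downhill.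

The level is ωB97M-V/def2-TZVP//B3LYP-D3(BJ)/def2-SVP in the gas phase, the energies are given in electronic energy and a barrier is counted from the separated molecules, unless something else is named. This step's numbers are for its exo transition state. For this saddle point the calculation arrives at a 21.8 kcal/mol barrier above the separated molecules, in electronic energy at ωB97M-V/def2-TZVP//B3LYP-D3(BJ)/def2-SVP in the gas phase. The blind forecast of 16.0 kcal/mol for the barrier in electronic energy above the separated molecules at ωB97M-V/def2-TZVP//B3LYP-D3(BJ)/def2-SVP in the gas phase turned out 5.8 kcal/mol too low.

The next kind of energy brings a 23.5 kcal/mol barrier above the separated molecules, in electronic energy with zero-point energy at ωB97M-V/def2-TZVP//B3LYP-D3(BJ)/def2-SVP in the gas phase. Enthalpy comes to a 22.6 kcal/mol barrier above the separated molecules, in enthalpy at ωB97M-V/def2-TZVP//B3LYP-D3(BJ)/def2-SVP in the gas phase. The free energy of activation is the gap in Gibbs energy between the saddle point and its starting point, the quantity that enters the rate of a step. Here the climb comes out as a 36.7 kcal/mol barrier above the separated molecules, in free energy (harmonic, 1 atm) at ωB97M-V/def2-TZVP//B3LYP-D3(BJ)/def2-SVP in the gas phase. Treating the low modes after Grimme gives a 36.8 kcal/mol barrier above the separated molecules, in free energy (low modes after Grimme, 1 atm) at ωB97M-V/def2-TZVP//B3LYP-D3(BJ)/def2-SVP in the gas phase. The change of standard state brings a 34.8 kcal/mol barrier above the separated molecules, in free energy (harmonic, 1 M) at ωB97M-V/def2-TZVP//B3LYP-D3(BJ)/def2-SVP in the gas phase. With the low modes after Grimme, that standard state brings a 34.9 kcal/mol barrier above the separated molecules, in free energy (low modes after Grimme, 1 M) at ωB97M-V/def2-TZVP//B3LYP-D3(BJ)/def2-SVP in the gas phase.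

The count can also start at the complex of the two partners, the minimum at the reactant end of the path. From that zero the calculation places a 26.7 kcal/mol barrier above the complex of the two partners, in electronic energy at ωB97M-V/def2-TZVP//B3LYP-D3(BJ)/def2-SVP in the gas phase. The same saddle point then stands at a 31.0 kcal/mol barrier above the complex of the two partners, in free energy (harmonic, 1 atm) at ωB97M-V/def2-TZVP//B3LYP-D3(BJ)/def2-SVP in the gas phase. Counted from the complex of the two partners the barrier in electronic energy at B3LYP-D3(BJ)/def2-SVP in the gas phase is 6.5 kcal/mol higher than counted from the separated molecules. One caution: in a basis of this size each partner borrows the other's basis functions once the two are close, which lowers the complex and the transition state by a few kcal/mol against the separated molecules (basis-set superposition).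

The path ends with a -23.4 kcal/mol reaction energy between the minima at the two ends of the path, in electronic energy at ωB97M-V/def2-TZVP//B3LYP-D3(BJ)/def2-SVP in the gas phase. The same path has a -18.4 kcal/mol reaction energy between the minima at the two ends of the path, in electronic energy at B3LYP-D3(BJ)/def2-SVP in the gas phase. The two sides show a -36.6 kcal/mol reaction energy between the separate, relaxed molecules of the two sides, in electronic energy at ωB97M-V/def2-TZVP//B3LYP-D3(BJ)/def2-SVP in the gas phase. The blind forecast of -36.0 kcal/mol for the reaction energy in electronic energy between the separate, relaxed molecules of the two sides at ωB97M-V/def2-TZVP//B3LYP-D3(BJ)/def2-SVP in the gas phase turned out 0.6 kcal/mol too high, which counts as a hit.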